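`O=C1CC[N+:8](=[CH2:9])[N-:5]1.COC(=O)[CH:2]=[CH2:7]>>COC(=O)[C@H:2]1[N:5]2C(=O)CC[N:8]2[CH2:9][CH2:7]1`

`O=C1CC[N+:8](=[CH2:9])[N-:5]1.C[CH:2]=[CH2:7]>>C[C@@H:2]1[N:5]2C(=O)CC[N:8]2[CH2:9][CH2:7]1`

The two reactions shown share their class: either one, taken from left to right as drawn, is a 1,3-dipolar cycloaddition of an azomethine imine to an alkene.

The one change between the two structures is the group on C2: the methoxycarbonyl member has a methoxycarbonyl group there, the methyl member a methyl group. On the left-hand side of each reaction stand two separate molecules. One of them is the same in both members: a five-membered ring holding a carbonyl group and two neighbouring nitrogens. In it, N5 carries a formal negative charge and N8 a formal positive charge, and a methylene end, C9, is double-bonded to N8. The other molecule is the alkene, with C2 double-bonded to the terminal carbon C7. On the right-hand side of each reaction stands one molecule with two five-membered rings that share the nitrogen-nitrogen bond, and the formal charges are gone. Two bonds form: C9-C7 and N5-C2. C9-N8 drops to a single bond, and C7-C2 drops to a single bond. The new ring runs N5, C2, C7, C9, N8. The changed group sits directly on C2, an atom whose bonds change: on the left-hand side C2 is an alkene carbon, on the right-hand side a ring carbon bonded to N5 and C7.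

Only the medium changes; the reaction energies stay electronic and at B3LYP-D3(BJ)/def2-SVP; structures are not part of the comparison: reactants and products are the gas-phase ones in both media; lower means more negative or less positive, and a lower member is named only where the two differ by more than 1.0 kcal/mol; either member's reaction energy is a difference between the separate, relaxed molecules of the two sides: right-hand side less left-hand side.

In the gas phase, -41.8 kcal/mol is computed as the reaction energy of the methoxycarbonyl member, -44.6 kcal/mol as that of the methyl member, so that the methyl member lies 2.8 kcal/mol lower.

In a conductor-like polarizable continuum model of acetonitrile the reaction energy of the methoxycarbonyl member is -34.8 kcal/mol and that of the methyl member -38.0 kcal/mol; the two differ by 3.2 kcal/mol, with the methyl member the lower.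

Subtracting the methoxycarbonyl member's reaction energy from the methyl member's gives the energy of a formal exchange: the methyl member's reaction forwards, the methoxycarbonyl member's backwards.

Putting the conductor-like model of acetonitrile in place of the gas phase shifts the methoxycarbonyl member's reaction energy by +7.0 kcal/mol and the methyl member's by +6.6 kcal/mol; the difference reads -2.8 kcal/mol in the gas phase and -3.2 kcal/mol in the conductor-like model of acetonitrile and so changes by 0.4 kcal/mol.

For 288 counted pairs from 303 reactions of the class, by size, reaction energies shift by 5.5 kcal/mol in the median and differences change by 0.8 kcal/mol; eight in ten differences change by no more than 1.6 kcal/mol; a lower member is named in the gas phase in 200 pairs; in the conductor-like model of acetonitrile that member stays lower in 165, gives way in 3, and the call is too close in 32; this pair was itself counted for the class.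

Given a further pair from this class, no correction is applied: the difference in the gas phase is taken over in the conductor-like model of acetonitrile, and eight times out of ten that misses by 1.6 kcal/mol or less; the ranking is kept in 165 of 200 ranked pairs; for a single reaction energy the median shift is 5.5 kcal/mol: at least twice a difference's 0.8 kcal/mol; what is measured is the change of medium, not the error of the continuum model.

This pair's own difference changes by 0.4 kcal/mol between the two settings, within the rule's 1.6 kcal/mol; in the gas phase as in the conductor-like model of acetonitrile, the lower reaction energy belongs to the methyl member.

How often such an estimate holds was counted on some computed cases of the class; for further cases it may hold less often.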